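Bonds to make in `Clc1ccc([C:6]#[N+:9][S-:5])cc1.CC[C:8]#[CH:2]>>CC[c:8]1[c:6](-c2ccc(Cl)cc2)[n:9][s:5][cH:2]1`: C6-C8 and S5-C2. The step drawn here, read from left to right, is a 1,3-dipolar cycloaddition of a nitrile sulfide to an alkyne. The left-hand molecule, `[S-:5][N+:9]#[C:6]c1ccc(Cl)cc1`, is the nitrile sulfide: a chain of three atoms, C6, N9 and S5, with a triple bond between C6 and N9 and a single bond between N9 and S5. N9 carries the formal positive charge and S5 the formal negative charge. C6 bears a phenyl ring with a chlorine para to it. The second molecule, `[CH:2]#[C:8]CC`, is the alkyne, with its triple bond between C8 and C2. C2 is the terminal carbon, with one hydrogen, and C8 bears the ethyl group. The product, `CC[c:8]1[cH:2][s:5][n:9][c:6]1-c1ccc(Cl)cc1`, is a ring of five atoms, S5, N9, C6, C8 and C2, with no formal charges. C6-N9, drawn triple in the nitrile sulfide, is a ring bond in the product, and C8-C2, drawn triple in the alkyne, is one too. The ethyl group stands on C8, next to the aryl-bearing C6, and the ring hydrogen stands on C2, next to S5. Each barrier stands above the separated molecules; every structure stays as optimised in the gas phase; a solvent model changes the energy alone; the level is B3LYP-D3(BJ)/def2-SVP throughout, and the kind of energy is electronic. For this step a barrier of 8.9 kcal/mol in the gas phase stands beside one of 11.3 kcal/mol in a conductor-like polarizable continuum model of acetonitrile: a change of +2.4 kcal/mol. Among the steps counted for the class, 413 in all, a median shift of +2.5 kcal/mol is found, and a span of +1.9 kcal/mol to +3.8 kcal/mol for eight of ten; this step is one of the counted; it lies within that span. If a further step of this class is in question, the estimate of the barrier in the conductor-like model of acetonitrile is the value in the gas phase plus 2.5 kcal/mol; the margin on that is 1.3 kcal/mol, the farthest that the span runs from its median; the margin speaks of the shift alone and leaves open whether the continuum model is right; at 1.3 kcal/mol the margin is over half of the median's 2.5 kcal/mol: the rule says which way the barrier shifts rather than how far. For the step at hand, 8.9 kcal/mol plus 2.5 kcal/mol gives 11.4 kcal/mol, while the conductor-like model of acetonitrile gives 11.3 kcal/mol, a distance of 0.1 kcal/mol, inside the margin; with nothing added the gap would be 2.4 kcal/mol.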